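Start with me at the reactant end of the path, where every bond is still as drawn in `C#C[C@@H](OC=C)C(=O)CC`. Read the whole reaction with its labels: `CCC(=O)[C@@H:1]([C:4]#[CH:7])[O:2][CH:5]=[CH2:6]>>CCC(=O)[CH:1]=[C:4]=[CH:7][CH2:6][CH:5]=[O:2]`. As drawn, from left to right, this step is a propargyl Claisen-type [3,3]-sigmatropic rearrangement to an allene.

What do you have in the reactant? Look at C1. It is a stereocentre, and it carries four different things: one hydrogen, the carbonyl carbon of a propanoyl group, the alkyne carbon C4 and the ether oxygen O2. From C4 the triple bond runs to C7, a terminal alkyne carbon with one hydrogen. From O2 the chain goes on to C5, which holds one hydrogen and is double-bonded to C6, the methylene end of a vinyl group. So the reactant is a ketone with an ethyl group on one side of the carbonyl and, on the other side, a carbon that holds both an ethynyl group and a vinyl ether oxygen.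

Which bonds must change? Trace the chain of reacting atoms: C6, C5, O2, C1, C4, C7. Its two ends are the atoms that meet: C6-C7 forms, a new carbon-carbon bond. In the middle of the chain, O2-C1 breaks. That makes one bond formed and one broken. Four further bonds change order. C5-O2 rises to a double bond, C6-C5 drops to a single bond, C1-C4 rises to a double bond, and C4-C7 goes down from a triple bond to a double bond.

What stands at the product end? The product is `CCC(=O)[CH:1]=[C:4]=[CH:7][CH2:6][CH:5]=[O:2]`. O2 is now the oxygen of an aldehyde, and C5 is its carbonyl carbon, still holding its hydrogen. C6 is a methylene group between C5 and C7. C1, C4 and C7 make up the allene. C1 holds its hydrogen and the propanoyl group, with the ketone carbonyl directly on that allene end. C7 holds its hydrogen and the methylene group C6. C4, the central carbon, carries no hydrogen and no substituent. The ethyl group stays outside the reacting atoms on both sides of the arrow. At the saddle point the six atoms C1, O2, C5, C6, C7 and C4 form a ring, and the ketone carbonyl is s-cis to the developing C1-C4 double bond.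

At B3LYP-D3(BJ)/def2-SVP in the gas phase: electronic energies, counted from the minimum at the reactant end of the path; a bond's progress is the share made of its change in Wiberg bond order between the path's two ends. The step has a barrier of 23.3 kcal/mol and a reaction energy of -29.4 kcal/mol. The saddle point has C6-C7 at 2.40 Å (bond order 0.24) and O2-C1 at 1.86 Å (bond order 0.48). On the mean the two forming and breaking bonds have come 37% of their way at the saddle point; the 120 steps of its class computed alike show a median of 38%, eight of ten between 32% and 41%: this step lies inside that span. Up to a reaction energy of -24.9 kcal/mol, their median, these steps make up the more downhill half, with saddle points at a median of 37%; the other half at 40%: in this class the bonds have come less far at the saddle points of the more downhill steps; this step is of the more downhill half. Three classes computed alike, in the order of their median reaction energies, each with that median and with the median of how far the bonds have come at its saddle points: an intramolecular Diels-Alder reaction, 166 steps: -36.3 kcal/mol, 35%; this step's class, 120 steps: -24.9 kcal/mol, 38%; a Diels-Alder reaction of an azine with an alkene, 210 steps: -7.0 kcal/mol, 42%. At the more reliable ωB97M-V/def2-TZVP the median reaction energy for the Diels-Alder reaction of an azine with an alkene would be about -13 kcal/mol in place of -7.0 kcal/mol.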